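`Br[C:6]#[N+:3][O-:7].CC(C)(Br)[CH:2]=[O:4]`

Two bonds have to be made in this step, C6-O4 and O7-C2, and the reaction as drawn is `Br[C:6]#[N+:3][O-:7].CC(C)(Br)[CH:2]=[O:4]>>CC(C)(Br)[C@H:2]1[O:7][N:3]=[C:6](Br)[O:4]1`. The step drawn here, read from left to right, is a 1,3-dipolar cycloaddition of a nitrile oxide to a carbonyl group. On the left stand two molecules. In `Br[C:6]#[N+:3][O-:7]` the carbon C6 carries a bromine atom and a triple bond to N3; N3 bears a formal positive charge, and O7, joined to N3 by a single bond, bears a formal negative charge. In `CC(C)(Br)[CH:2]=[O:4]` the carbon C2 carries a hydrogen atom, a double bond to O4 and a carbon that holds two methyl groups and a bromine atom. The two ends of the three-atom chain, C6 and O7, take up the two ends of the carbonyl group: C6 joins O4, and O7 joins C2. Read round the drawn product `CC(C)(Br)[C@H:2]1[O:7][N:3]=[C:6](Br)[O:4]1`, the atoms run C2, O7, N3, C6, O4 and back to C2, so a ring of five atoms closes. Both formal charges are gone from that product. C6-N3 is a double bond there and a triple bond on the left, and O4-C2 drops to a single bond. The bromine atom on C6 and the substituted carbon on C2 stay where they are.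

The energies and the bond orders along the path lie beyond the drawing. For these, here the level is B3LYP-D3(BJ)/def2-SVP in the gas phase, energies are told in electronic energy and a barrier is measured from the complex of the two partners, save where something else is named; the bond orders are of Wiberg's kind, in the IAO basis. Along the path the bonds change in one stage. The atoms to watch on the path are two pairs: C6 and O4, O7 and C2. For these pairs, the point at 3% of the stretch of the path in which the bonds change has an electronic energy at B3LYP-D3(BJ)/def2-SVP in the gas phase of 7.8 kcal/mol above the complex of the two partners, with 2.38 Å for C6-O4 (bond order 0.04), 2.46 Å for O7-C2 (0.08). Where does the transition state lie? 40% of the stretch of the path in which the bonds change lies before the transition state. How far have the two forming bonds come there? The two forming bonds have made 29% of their change in bond order at the transition state, on average: by that measure (under 40% early, over 60% late) it is early; where it lies on the way, in per cent of the stretch, is another measure. How high is the barrier? The climb comes out as a barrier of 15.1 kcal/mol above the complex of the two partners, in electronic energy at B3LYP-D3(BJ)/def2-SVP in the gas phase. Beside it stands a barrier of 15.7 kcal/mol above the complex of the two partners, in electronic energy at ωB97M-V/def2-TZVP//B3LYP-D3(BJ)/def2-SVP in the gas phase. At the saddle point itself the eye goes back to C6-O4 and O7-C2, where the point at 40% of the stretch of the path in which the bonds change has an electronic energy at B3LYP-D3(BJ)/def2-SVP in the gas phase of 15.1 kcal/mol above the complex of the two partners, with 1.96 Å for C6-O4 (bond order 0.31), 2.16 Å for O7-C2 (0.28). From the point at 40% of that stretch the energy has 44.4 kcal/mol yet to fall to the minimum at the product end of the path. The calculation gives a reaction energy that comes to -29.3 kcal/mol between the minima at the two ends of the path, in electronic energy at B3LYP-D3(BJ)/def2-SVP in the gas phase. With the geometries unchanged, a better level, ωB97M-V/def2-TZVP, gives this step a reaction energy of -40.0 kcal/mol.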